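Let us start with what the forecaster had on the board and what was hidden. It saw the two drawn molecules, the product, the list of bonds that change, the method and the medium. It saw no energy, no length and no bond order from the calculation.

We draw the same things. To fix the names, partner A is `[CH2:6]=[N+:8]([O-:4])C1CC1`, which bears O4, C6 and N8, and partner B is `O=C1[CH:9]=[CH:1]CO1`, which bears C1 and C9. In partner A the nitrogen N8 carries a cyclopropyl ring, a formal positive charge, a double bond to the methylene carbon C6 and a single bond to the negatively charged O4. Partner B is a five-membered lactone ring, and its carbon-carbon double bond C1-C9 has C9 next to the carbonyl carbon and C1 next to the ring methylene group. In the product C6-C1 forms and O4-C9 forms, so a new five-membered ring is fused onto the lactone. C6-N8 drops to a single bond, and C1-C9 drops to a single bond as well.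

Now the reasoning from the structures alone. The forecaster reasoned that the methylene end of the dipole is open to approach and that the ester group activates the alkene. From this it expected both new bonds to close in one event, though unevenly. The forecaster argued that the carbon-carbon contact is the more covalent one and should be further along at the saddle point, so it expected the carbon-oxygen contact to be the longer of the two. For the barrier, the forecaster judged additions of this kind to be moderately easy and guessed a value to suit an activated alkene in the gas phase. The forecaster pictured moderate bond formation with the alkene still largely intact, and it concluded that the transition state would be central.

We turn to the optimised saddle point, where the reacting atoms form a ring of five atoms in the exo arrangement. The carbon-carbon contact comes out with C6-C1 measuring 2.02 Å at the transition state. The forecast of 2.20 Å for C6-C1 is 0.18 Å longer than the calculated value. At the other end of the dipole we find O4-C9 measuring 2.21 Å. On that distance, the forecast of 2.40 Å for O4-C9 is 0.19 Å longer than the calculated value.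

How far have the bonds come at this point? A word on bookkeeping: charges are IAO charges and bond orders are Wiberg bond orders in the IAO basis, at B3LYP-D3(BJ)/def2-SVP. In these terms C6-C1 has covered 50% of the way to its product bond order at the transition state, and O4-C9 has covered 32% of the way to its product bond order. On average the two forming bonds stand at 41% of their change in bond order. As to where the saddle point sits on the path, the blind forecast that the transition state would be central holds: the transition state is central.

That leaves the height of the climb. The convention we use: barriers are counted from the separated molecules; unless something else is named they are given in electronic energy, in the gas phase, at ωB97M-V/def2-TZVP//B3LYP-D3(BJ)/def2-SVP. At the geometry level we can split the climb into parts: the 14.2 kcal/mol of electronic energy to distort partner A, the 12.0 kcal/mol of electronic energy to distort partner B and the electronic interaction energy of -18.5 kcal/mol between them add up to the barrier of 7.7 kcal/mol in electronic energy above the separated molecules at B3LYP-D3(BJ)/def2-SVP in the gas phase. With the energy refined on the same geometry, the calculation arrives at a barrier of 13.8 kcal/mol in electronic energy above the separated molecules at ωB97M-V/def2-TZVP//B3LYP-D3(BJ)/def2-SVP in the gas phase. Against this number, the blind forecast of 14.0 kcal/mol for the barrier in electronic energy above the separated molecules at ωB97M-V/def2-TZVP//B3LYP-D3(BJ)/def2-SVP in the gas phase lies 0.2 kcal/mol over the calculated value and counts as a hit.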